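`O=[C:7]1[CH2:9][C:5](c2ncco2)=[C:2](c2ccccc2)[CH2:1][O:8]1`

A phenyl group sits on C2 and an oxazole ring on C5 of the lactone `O=[C:7]1[CH2:9][C:5](c2ncco2)=[C:2](c2ccccc2)[CH2:1][O:8]1`, and the oxazole ring is joined through its carbon between nitrogen and oxygen. C2 and C5 are the two carbons of the ring double bond, so each of these groups stands directly on a reacting atom. Two methylene carbons flank that double bond: C9 is bonded to C5, and C1 is bonded to C2. Neither methylene carbon bears a substituent. C9 is also bonded to the carbonyl carbon C7, and C1 to the ring oxygen O8. C7 is bonded to C9 and O8 in the ring and to the carbonyl oxygen outside it. Read round, the ring has six atoms: C7, C9, C5, C2, C1 and O8. The step as drawn is `O=[C:7]1[CH2:9][C:5](c2ncco2)=[C:2](c2ccccc2)[CH2:1][O:8]1>>O=[C:7]=[O:8].c1ccc([C:2]([C:5](c2ncco2)=[CH2:9])=[CH2:1])cc1`. As drawn, from left to right, this step is a retro-hetero-Diels-Alder loss of carbon dioxide from a 3,6-dihydro-2-pyranone to a diene. The products are carbon dioxide, `O=[C:7]=[O:8]`, and the diene `[CH2:1]=[C:2]([C:5](=[CH2:9])c1ncco1)c1ccccc1`. Two bonds break, C9-C7 and C1-O8, and no new bond forms between atoms that were apart. The ring thus opens at two places and leaves two fragments: C7 with its two oxygens, and the four-carbon chain C9, C5, C2, C1. In the first fragment, O8-C7 rises to a double bond, and C7 ends up bonded to the two oxygens alone. In the chain, C9-C5 rises to a double bond, and C2-C1 rises to a double bond as well. C5-C2 drops to a single bond, and the double bond of the lactone becomes the central link of the diene. No hydrogen moves, and C1 and C9 keep their two hydrogens each as the methylene ends of the diene. The phenyl group stays on C2 and the oxazole ring on C5, so the two groups stand on the inner carbons of the diene, one on each side of the central single bond. Both rings appear unchanged on the two sides of the reaction. A bond's progress is the share made of its change in Wiberg bond order from end to end of the path; the energies, electronic, in the gas phase, at B3LYP-D3(BJ)/def2-SVP, count from the minimum at the reactant end of the path. 41.2 kcal/mol is the barrier, -2.5 kcal/mol the reaction energy. At the saddle point C9-C7 measures 1.74 Å (bond order 0.64) and C1-O8 measures 2.24 Å (bond order 0.25). 54%: so far, on the mean, the two breaking bonds have come at the saddle point; over 409 steps of the class, computed alike, the median is 53%, and the middle eight tenths run from 50% to 56%: this step lies inside that span. Halved at the median of their reaction energies, -0.4 kcal/mol, these steps show a median of 53% at the saddle points of the half with the lower reaction energies and of 54% in the other half: within a point of each other: in this class the two halves do not part; this step is of the half with the lower reaction energies. Three classes computed alike, in the order of their median reaction energies, each with that median and with the median of how far the bonds have come at its saddle points: 67 steps of the kind an allylboration of an aldehyde: -36.4 kcal/mol, 38%; 43 steps of the kind a retro-Diels-Alder loss of an alkene from a bicyclooctadiene to an arene: -10.3 kcal/mol, 50%; this step's own class, 409 steps: -0.4 kcal/mol, 53%. In 0 of every 100 steps of this step's class the bond that stands in C9-C7's place is further along at the saddle point than the one in C1-O8's, in 100 the other way round; in 0 the two are level or no call can be made; in this step C1-O8 is the further along. Within 3 points of the median of this step's class: there lie eight of ten or more of its steps, and so much a next step of the class has to allow for.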